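`C=C([C:7](O)=[O:6])[C:4](C)([CH:5]=C)[NH2:3]`

The bonds to be made and broken lie among the atoms C4, C5, C7, N3, O6 and H3 of the reaction `C=C([C:7](O)=[O:6])[C:4](C)([CH:5]=C)[NH2:3]>>[H]/[N:3]=[C:4](\C)C(=C)[C:7](O)([OH:6])[CH:5]=C`. A carbon-carbon bond forms, a hydrogen-oxygen bond forms, a carbon-carbon bond breaks, a hydrogen-nitrogen bond breaks, a carbon-nitrogen single bond becomes a double bond and a carbon-oxygen double bond becomes a single bond: this pattern the step shares with the other members of its class, steps that start from one molecule, all from a public data set, all recomputed at one level. For the class it counts which bonds change and which of them share an atom, nothing else in the molecule; no member has more than 10 non-hydrogen atoms. The reactant is an open-chain carboxylic acid. Its acid carbon C7 bears a hydroxyl group and the doubly bonded oxygen O6, and it is joined to an alkene carbon that carries a methylene end. That alkene carbon links C7 to C4, which bears a methyl group, the amino nitrogen N3 and a vinyl group attached through its carbon C5. N3 carries two hydrogens, one of them H3. C5 bears one hydrogen and the double bond to the methylene end of the vinyl group. In the step, C4-C5 breaks and C7-C5 forms: the vinyl group passes from C4 to C7, the two carbons flanking the alkene carbon. N3-H3 breaks and O6-H3 forms, which carries H3 from nitrogen to oxygen. C4-N3 rises to a double bond and C7-O6 drops to a single bond. At the saddle point the reacting atoms C7, C5, C4, N3, H3 and O6 form a ring of six atoms. New in the product are an imine at C4, whose nitrogen N3 bears one hydrogen, and a geminal diol at C7, which bears two hydroxyl groups, the vinyl group and the alkene carbon. The two barriers told here count from the minimum at the reactant end of the path; in this class one molecule passes through the saddle point; all at B3LYP-D3(BJ)/def2-SVP in the gas phase, the geometries and harmonic frequencies too. The zero-point energy is the vibrational energy left at absolute zero; the saddle point's share less the starting point's is added to the electronic barrier. -3.9 kcal/mol: that is the correction of this step, whose barrier is 62.3 kcal/mol in electronic energy and 58.4 kcal/mol with zero-point energy. 53 steps counted for the class: a median correction of -3.3 kcal/mol, four in five between -4.6 kcal/mol and -1.9 kcal/mol; this step's correction lies inside that range. To estimate a further step of this class, take 3.3 kcal/mol off its electronic barrier and expect to be within 1.4 kcal/mol, as for at least four in five counted steps. Tried on this step: 62.3 kcal/mol with 3.3 kcal/mol taken off comes to 59.0 kcal/mol; the calculation gives 58.4 kcal/mol: 0.6 kcal/mol off, inside the margin. On the same geometries the more reliable ωB97M-V/def2-TZVP gives this step an electronic barrier of 70.4 kcal/mol.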